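Let us look at what is on the board before anyone reaches for a number. The alkyne is `COC(=O)C[C:3]#[CH:8]`. C8 is the terminal carbon of the triple bond, and it carries a single hydrogen. C3 is the inner carbon, and it carries a methylene group, which is joined to the carbonyl carbon of a methyl ester group. The ester group therefore sits one saturated carbon away from the triple bond, attached to neither reacting carbon. The other molecule is `[N-:9]=[N+:6]=[O:2]`, a chain of three atoms. O2 stands at one end and N9 at the other. N6 in the middle carries the formal positive charge, and N9 carries the formal negative one.

We have two ends on one side and two ends on the other, and we can join them in two ways. Both ways give a ring of five atoms. We write down one of them. `[N-:9]=[N+:6]=[O:2].COC(=O)C[C:3]#[CH:8]>>COC(=O)C[c:3]1[o:2][n:6][n:9][cH:8]1` is the path named substituted carbon at oxygen: O2-C3 forms and N9-C8 forms, and the product is `COC(=O)Cc1cnno1`. The other way is `[N-:9]=[N+:6]=[O:2].COC(=O)C[C:3]#[CH:8]>>COC(=O)C[c:3]1[n:9][n:6][o:2][cH:8]1`, the path named substituted carbon at nitrogen: O2-C8 forms and N9-C3 forms, and the product is `COC(=O)C[c:3]1[cH:8][o:2][n:6][n:9]1`. Both paths start from the same two molecules, and both keep C3 next to C8 in the ring. What differs is which end of the chain meets which carbon. The side chain with its ester group ends up next to O2 in one ring and next to N9 in the other.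

What should one make of this from the structures alone? The forecaster reasoned that N9 would carry the larger coefficient in the accepting orbital and would be the softer end. It reasoned that O2 would be the harder end and reluctant to engage a carbon with substituents. The forecaster thought that the ester group would act only mildly through induction. The forecaster argued that the donating orbital of the triple bond would be polarised toward the unsubstituted terminus C8. It reasoned that matching these orbitals would pair N9 with C8 and O2 with C3. The forecaster judged that the ester group could not reverse these tendencies. The forecaster expected that the path with the substituted carbon at oxygen would have the lower barrier.

Now for the barriers. The setting, unless another is named: electronic energy, ωB97M-V/def2-TZVP//B3LYP-D3(BJ)/def2-SVP, the gas phase, with a barrier measured from the separated molecules. The blind forecast that the substituted carbon at oxygen path would have the lower barrier does not hold: the barrier in electronic energy above the separated molecules at ωB97M-V/def2-TZVP//B3LYP-D3(BJ)/def2-SVP in the gas phase on the substituted carbon at nitrogen path, 28.6 kcal/mol, and that on the substituted carbon at oxygen path, 28.2 kcal/mol, are about the same. On the spacing of the two paths, the barrier in electronic energy above the separated molecules at ωB97M-V/def2-TZVP//B3LYP-D3(BJ)/def2-SVP in the gas phase of the substituted carbon at oxygen path and that of the substituted carbon at nitrogen path lie 0.4 kcal/mol apart, which counts as about the same. The substituted carbon at oxygen path and the substituted carbon at nitrogen path lie too close to name a winner.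

Next we walk each path to its transition state, where the reacting atoms form a ring of five. By bond order is meant the Wiberg bond order in the IAO basis, at B3LYP-D3(BJ)/def2-SVP. Take the path with the substituted carbon at oxygen. There, O2-C3 has covered 22% of the way to its product bond order at the transition state of the substituted carbon at oxygen path, and N9-C8 has covered 31% of the way to its product bond order. Now the rival path, where each end of the chain meets the other carbon. O2-C8 has covered 25% of the way to its product bond order at the transition state of the substituted carbon at nitrogen path, and N9-C3 has covered 29% of the way to its product bond order. For this pair of bonds, N9-C3 and O2-C8 are about equally far along at the transition state of the substituted carbon at nitrogen path.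

How far along is each path as a whole? The mean share of their change in bond order that the two forming bonds have made at the transition state of the substituted carbon at nitrogen path, 27%, and that at the transition state of the substituted carbon at oxygen path, 26%, are about the same. As to the place of the saddle points on their paths, the transition state is early in both paths. And the balance between the two forming bonds at each saddle point? The synchronicity at the transition state of the substituted carbon at nitrogen path, 0.92, is larger than that at the transition state of the substituted carbon at oxygen path, 0.82.

Now the two rings we drew at the start. The reaction energy in electronic energy between the separate, relaxed molecules of the two sides at ωB97M-V/def2-TZVP//B3LYP-D3(BJ)/def2-SVP in the gas phase on the substituted carbon at nitrogen path, -47.8 kcal/mol, and that on the substituted carbon at oxygen path, -47.7 kcal/mol, are about the same. We finish with a second look at the two barriers: the barrier in electronic energy above the separated molecules at B3LYP-D3(BJ)/def2-SVP in the gas phase on the substituted carbon at nitrogen path, 23.4 kcal/mol, and that on the substituted carbon at oxygen path, 22.6 kcal/mol, are about the same.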